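Two bonds have to break in `c1ccc([C:2]2(c3ccccn3)[N:4]=[N:7][CH2:5][S:6]2)nc1>>c1ccc([C-:2](c2ccccn2)[S+:6]=[CH2:5])nc1.[N:4]#[N:7]`: C5-N7 and N4-C2.

The step drawn here, read from left to right, is a loss of dinitrogen from a 2,5-dihydro-1,3,4-thiadiazole to a reactive thiocarbonyl ylide, which goes on to a thiirane in the Barton-Kellogg olefination.

The reactant is a neutral molecule built on a five-membered ring of C2, N4, N7, C5 and S6, and no atom in it bears a formal charge. N4 and N7 are joined by a double bond, and this nitrogen pair spans the ring from C2 to C5. S6 closes the other side as a divalent sulfur bonded to C2 and C5. C5 is a methylene carbon with two hydrogens. C2 has no hydrogen: beyond its ring bonds to N4 and S6, it carries two pyridyl groups, each attached through the ring carbon next to the pyridine nitrogen. The two groups are identical, so C2 is no stereocentre. Each bond that breaks joins a ring nitrogen to a ring carbon: C5-N7 lies on the methylene side, and N4-C2 lies on the side of the carbon with the pyridyl groups. With both bonds broken, the ring is open and the step has two products. N4 and N7 leave as dinitrogen, where N7-N4 is a triple bond. In the other product, an open chain that is neutral overall, C5-S6 rises to a double bond, C5 is a terminal methylene group, S6 bears a formal positive charge and C2 bears a formal negative charge.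

In this class one molecule passes through the saddle point; level, geometries and harmonic frequencies: B3LYP-D3(BJ)/def2-SVP; an ideal gas, 298.15 K, 1 atm; barriers count from the reactant at its lowest located minimum. To the electronic barrier are added the changes in zero-point energy and thermal enthalpy and the entropy term, which is minus the temperature times the change in entropy. This step has an electronic barrier of 19.8 kcal/mol; in free energy it stands at 17.3 kcal/mol: a correction of -2.5 kcal/mol. -0.3 kcal/mol is the entropy term by itself: translation and nearly all rotation of the single molecule carry through to the saddle point unchanged. 36 steps of the class are counted: their median correction is -2.4 kcal/mol, and four of five run from -3.5 kcal/mol to -1.8 kcal/mol; this step's correction lies inside that range. An estimate for a further step of the class: its electronic barrier with 2.4 kcal/mol taken off, give or take 1.1 kcal/mol; at least four counted steps in five bear that out. 19.8 kcal/mol less 2.4 kcal/mol leaves 17.4 kcal/mol; computed: 17.3 kcal/mol; the gap, 0.1 kcal/mol, lies inside the margin.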